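Which bonds have to be made and broken in `C[C:8]1=[CH:9][C@@H:2](C2CC2)[O:1]1>>C[C:8](/[CH:9]=[CH:2]/C1CC1)=[O:1]`, and what stands at the reacting atoms? As drawn, from left to right, this step is a four-electron ring opening of a 2H-oxete. O1-C2 has to break, and the drawing shows no new bond between atoms that were apart. O1-C8 rises to a double bond, C9-C2 rises to a double bond, and C8-C9 drops to a single bond. The reactant is a four-membered ring of O1, C8, C9 and C2, with its double bond between C8 and C9. C8 carries a methyl group, C9 a hydrogen, and C2, a stereocentre, a hydrogen and a cyclopropyl group. The product is an open-chain methyl ketone with O1 as the carbonyl oxygen on C8; its double bond between C9 and C2 is drawn E, and C2 is no longer a stereocentre. Every structure stays as optimised in the gas phase; a solvent model changes the energy alone; each barrier stands above the reactant at its lowest located minimum; the barriers told here are electronic energies, all at B3LYP-D3(BJ)/def2-SVP. This step has a barrier of 17.7 kcal/mol in a conductor-like polarizable continuum model of acetonitrile and one of 18.1 kcal/mol in the SMD (solvation model based on density) continuum model of acetonitrile; the shift with the change of model is +0.4 kcal/mol. Across the 318 steps counted in this class, the median shift of the barrier is +0.3 kcal/mol; eight of ten lie between +0.1 kcal/mol and +0.5 kcal/mol; this step is one of the counted; it lies within that span. With a further step of the class in view, add 0.3 kcal/mol to the value in the conductor-like model of acetonitrile, and the result estimates that step's barrier in the SMD model of acetonitrile; that estimate has a margin of 0.2 kcal/mol (so far does the span reach from its median); the margin is as wide as the shift scatters in the class and says nothing of a model's accuracy; at 0.2 kcal/mol the margin is over half of the median's 0.3 kcal/mol: the rule says which way the barrier shifts rather than how far. For the step at hand, 17.7 kcal/mol plus 0.3 kcal/mol gives 18.0 kcal/mol, beside 18.1 kcal/mol computed in the SMD model of acetonitrile, a distance of 0.1 kcal/mol, inside the margin; had nothing been added, 0.4 kcal/mol would lie between the two.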